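Begin with what is drawn, and assume nothing beyond it. The reactant `CO[C@H:9]1[C:6](=O)[CH:3]=[C:1]1OC(C)(C)C` is drawn as a four-membered ring. C9 carries a methoxy group and a hydrogen, and its neighbour C6 is the carbonyl carbon. C3 bears a hydrogen, and C1 carries a tert-butoxy group, with C1 and C3 joined by the double bond of the ring.

Which bonds have to change? The step is written `CO[C@H:9]1[C:6](=O)[CH:3]=[C:1]1OC(C)(C)C>>CO/[CH:9]=[C:1](\OC(C)(C)C)[CH:3]=[C:6]=O`. The bond C6-C9 breaks, C1-C9 rises to a double bond, C3-C1 drops to a single bond and C6-C3 rises to a double bond. C3 and C6 end up in the ketene.

Where, then, is the fork? Both paths change the same bonds, and they part only in the geometry of the new alkene. The Z-alkene path ends in `CO/[CH:9]=[C:1](/[CH:3]=[C:6]=O)OC(C)(C)C` and the E-alkene path ends in `CO/[CH:9]=[C:1](\[CH:3]=[C:6]=O)OC(C)(C)C`. In the Z-alkene the methoxy group on C9 stands on the same side of C1-C9 as the tert-butoxy group on C1. In the E-alkene it stands on the same side as C3.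

What should one expect from these drawings alone? The forecaster reasoned that the methoxy group would rotate away from C3 on the way to the Z-alkene and toward it on the way to the E-alkene. An alkoxy group turning inward should push its filled lone pair into the electron-rich region of the opening system. The forecaster thought that outward rotation would let that lone pair mix with the empty orbital developing on the breaking bond. The forecaster expected that the Z-alkene path would have the lower barrier. It guessed a definite size for the gap between the two paths as well.

The level is ωB97M-V/def2-TZVP//B3LYP-D3(BJ)/def2-SVP in the gas phase and the energies are given in electronic energy, unless something else is named; a barrier is counted from the reactant at its lowest located minimum. On the two barriers, the blind forecast that the Z-alkene path would have the lower barrier holds: the barrier in electronic energy above the reactant at its lowest located minimum at ωB97M-V/def2-TZVP//B3LYP-D3(BJ)/def2-SVP in the gas phase on the Z-alkene path, 26.8 kcal/mol, is lower than that on the E-alkene path, 36.3 kcal/mol. The Z-alkene path is favoured over the E-alkene path, of the paths computed, and the barrier in electronic energy above the reactant at its lowest located minimum at ωB97M-V/def2-TZVP//B3LYP-D3(BJ)/def2-SVP in the gas phase of the E-alkene path lies 9.5 kcal/mol above that of the Z-alkene path. As for the size of that gap, the blind forecast of 6.0 kcal/mol for the gap by which the Z-alkene path would lie below the other, both barriers taken in electronic energy above the reactant at its lowest located minimum at ωB97M-V/def2-TZVP//B3LYP-D3(BJ)/def2-SVP in the gas phase, came out 3.5 kcal/mol too small.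

What has to be known next is what the two saddle points look like, and for that bond orders are Wiberg bond orders in the IAO basis, at B3LYP-D3(BJ)/def2-SVP. The transition state is late in both paths. For the bond that breaks, the two paths are about the same in the C6-C9 distance and the share of its change in bond order that C6-C9 has made, all at the transition state.

And the two products, measured from the ring? The reaction energy in electronic energy between the separate, relaxed molecules of the two sides at ωB97M-V/def2-TZVP//B3LYP-D3(BJ)/def2-SVP in the gas phase on the E-alkene path, 6.2 kcal/mol, is lower than that on the Z-alkene path, 7.8 kcal/mol.

One check remains: how do the two barriers stand when the energies come from the method that supplied the geometries? There, the barrier in electronic energy above the reactant at its lowest located minimum at B3LYP-D3(BJ)/def2-SVP in the gas phase on the E-alkene path, 34.5 kcal/mol, is higher than that on the Z-alkene path, 23.5 kcal/mol.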